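`NC(=O)[N+:1](O)([O-:8])[CH2:4]O`

C4-O8 is the new bond and C4-N1 is the one that breaks in the step `NC(=O)[N+:1](O)([O-:8])[CH2:4]O>>NC(=O)[N:1](O)[O:8][CH2:4]O`. The bonds that change in this step: a carbon-oxygen bond forms and a carbon-nitrogen bond breaks; the members of its class, steps that start from one molecule, drawn from a public data set and recomputed here, share this pattern. In the steps of one class the same bonds change and the same ones share an atom; the members have at most 10 non-hydrogen atoms. The reactant is a single open-chain molecule with eight non-hydrogen atoms: two carbons, two nitrogens and four oxygens. Everything of interest happens around N1. As drawn, N1 carries a formal plus charge and has four neighbours: a carbonyl carbon that also bears an amino group, a hydroxyl oxygen, O8 and C4. O8 is bonded to N1 alone and carries the formal minus charge. C4 is a methylene carbon that bears a hydroxyl group, and N1 is its other heavy neighbour. The oxygen and the carbon that have to meet are both attached to the same nitrogen, one atom apart. The job is a shift of the methylene carbon, with its hydroxyl group, from nitrogen to the neighbouring oxygen. At the saddle point the reacting atoms N1, O8 and C4 form a ring of three atoms. In the product, which has no formal charges as drawn, O8 links N1 and C4, and N1 has three neighbours. The geometries come from B3LYP-D3(BJ)/def2-SVP; the barriers, electronic energies in the gas phase, count from the minimum at the reactant end of the path. -2.2 kcal/mol: by so much this step's barrier moves from M06-2X/def2-TZVP, 53.7 kcal/mol, to ωB97M-V/def2-TZVP, 51.5 kcal/mol. Over 145 steps of the class, computed alike, that change has a median of -2.1 kcal/mol; its middle eight tenths run from -3.2 kcal/mol to +0.1 kcal/mol: this step lies inside that span. Here the allowance outweighs the class's median move, -2.1 kcal/mol; what carries over to a next step computed alike is the barrier at M06-2X/def2-TZVP plus the class's median, with an allowance of 2.2 kcal/mol, as an estimate of the barrier at ωB97M-V/def2-TZVP: in the class itself that held for eight of ten or more of the steps. Two distances for this step: 2.2 kcal/mol between its barriers at M06-2X/def2-TZVP and at ωB97M-V/def2-TZVP as they stand, 0.1 kcal/mol once the median is added (51.6 kcal/mol): the latter is within the allowance. This step is itself among the 145 steps counted.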